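What sits on the reacting atoms? In `Br[C:6]#[CH:4]`, bromoethyne, C6 bears bromine, C4 bears hydrogen, and a triple bond joins the two carbons. In `Cl[B:1](Cl)[Cl:2]`, boron trichloride, B1 bears three chlorines, of which Cl2 is the one that reacts.

What do the two molecules give? The product as drawn is `Cl[B:1](Cl)/[CH:4]=[C:6](/Br)[Cl:2]`. The step drawn here, read from left to right, is a haloboration of an alkyne, boron and the halogen adding to one side over four centres.

Which bonds change, and between which atoms? B1-Cl2 breaks, and C4-B1 and C6-Cl2 form. In the product C4 bears hydrogen and a boron atom with two chlorines left on it, C6 bears bromine and Cl2, and C4-C6 is a double bond where the alkyne had a triple bond.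

Electronic energies in the gas phase, barriers from the separated molecules; both levels on geometries from B3LYP-D3(BJ)/def2-SVP. This step's barrier is 13.3 kcal/mol at B3LYP-D3(BJ)/def2-SVP and 18.2 kcal/mol at ωB97M-V/def2-TZVP: it moves by +4.9 kcal/mol. For that change the class's median is +4.2 kcal/mol over 53 steps computed alike; eight of ten lie between +2.6 kcal/mol and +4.9 kcal/mol; this step lies at the upper edge of that span. The barrier at ωB97M-V/def2-TZVP of a next step computed alike is estimated by its barrier at B3LYP-D3(BJ)/def2-SVP with the class's median added, give or take 1.6 kcal/mol: eight of ten or more of the counted steps lay inside. Taken as it is, this step's barrier at B3LYP-D3(BJ)/def2-SVP misses the one at ωB97M-V/def2-TZVP by 4.9 kcal/mol; adding the median gives 17.5 kcal/mol and leaves 0.7 kcal/mol: within the allowance. This step is itself among the 53 steps counted.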